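How far does the barrier of a step like this one depend on the kind of calculation behind it?

Look at which groups sit at the reacting atoms of this step, `N[C:1](=O)[CH2:5][NH:6][CH3:9]>>[NH+:6](=[CH2:9])[CH2-:5].N[CH:1]=O`. The steps of its class are taken from two public data sets and computed anew: those in which the same pattern of bonds between the same elements forms, breaks and changes in order.

The reactant, `[CH3:9][NH:6][CH2:5][C:1](N)=O`, is an open chain with a secondary amine in the middle and a primary amide at one end. N6 is the amine nitrogen: it bears one hydrogen and two carbons, the methyl carbon C9 and the methylene carbon C5. C5 stands next to the carbonyl carbon C1 of the amide, and C1 bears the oxygen and an amino group besides C5. H9 is one of the three hydrogens on C9. The reactant has no ring, and the amide group is its one substituent on the chain.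

Now the changes. Two bonds break and one forms, and one molecule becomes two. C5-C1 breaks, which cuts the amide carbon off the chain. C9-H9 breaks and C1-H9 forms, so H9 passes from C9 to C1. At the saddle point C1, C5, N6, C9 and H9 make up a ring of five atoms.

One product is formamide, `N[CH:1]=O`, where C1 bears the former H9 in place of C5. The other is the azomethine ylide `[CH2:9]=[NH+:6][CH2-:5]`. In it C9-N6 rises to a double bond. N6 keeps its hydrogen and bears a formal positive charge, C9 has two hydrogens, and C5, a methylene end, bears a formal negative charge.

On geometries from B3LYP-D3(BJ)/def2-SVP throughout: electronic energies in the gas phase, with barriers from the minimum at the reactant end of the path. 73.5 kcal/mol at M06-2X/def2-TZVP, 73.8 kcal/mol at ωB97M-V/def2-TZVP: this step's barrier moves by +0.3 kcal/mol between the two. The 79 steps of its class computed alike show +0.4 kcal/mol in the median for that change, eight of ten between -0.1 kcal/mol and +0.8 kcal/mol: this step lies inside that span. Between M06-2X/def2-TZVP and ωB97M-V/def2-TZVP the class's median move is small, +0.4 kcal/mol: on a next step of this class computed alike it is the allowance that counts: 0.5 kcal/mol around the barrier at M06-2X/def2-TZVP with the median added, as in eight of ten or more of these steps. For this step too the sum came within the allowance: 73.9 kcal/mol, 0.1 kcal/mol from its barrier at ωB97M-V/def2-TZVP; taken as it is, the barrier at M06-2X/def2-TZVP misses that at ωB97M-V/def2-TZVP by 0.3 kcal/mol; this step is one of the 79 steps counted.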